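In `C/[C:6]([CH3:2])=[C:1](\c1ccc(Cl)cc1)[CH:3]=[O:8]>>C[C:6](=[CH2:2])/[C:1](c1ccc(Cl)cc1)=[CH:3]\[OH:8]`, the bond H2-O8 has to be made and the bond H2-C2 has to be broken. Hydrogen H2 starts on C2, a methyl carbon attached to C6, and ends on O8, the carbonyl oxygen attached to C3. C6 and C3 both stand on C1, which also carries the chlorophenyl group. The drawn structures also rearrange the chain between those two ends: C2-C6 rises to a double bond, C1-C3 rises to a double bond, C6-C1 drops to a single bond and C3-O8 drops to a single bond. As drawn, from left to right, this step is a [1,5] sigmatropic shift of hydrogen from a methyl group, cis to the carbonyl group, to the oxygen of an enone or enal, giving a dienol.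

The saddle point joining these structures and the minima on both sides were optimised at B3LYP-D3(BJ)/def2-SVP in gas phase, and every other level met here is a single point on those geometries. Two questions stay open. How high is the barrier at the level of the geometry? What do the single points give on the structures that level found? Unless something else is named, barriers are counted from the reactant at its lowest located minimum and given in electronic energy, in the gas phase, at B3LYP-D3(BJ)/def2-SVP. The level of the geometry itself yields a 25.5 kcal/mol barrier at B3LYP-D3(BJ)/def2-SVP in the gas phase, in electronic energy, above the reactant at its lowest located minimum.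

One single point carries the name of that level minus the dispersion term. The calculation there arrives at a 25.7 kcal/mol barrier at B3LYP/def2-SVP//B3LYP-D3(BJ)/def2-SVP in the gas phase, in electronic energy, above the reactant at its lowest located minimum. Next comes a level with a functional and a basis set of its own, which returns a 24.3 kcal/mol barrier at PBE0-D3(BJ)/def2-TZVP//B3LYP-D3(BJ)/def2-SVP in the gas phase, in electronic energy, above the reactant at its lowest located minimum. The third single point, again with its own functional and basis set, comes to a 28.9 kcal/mol barrier at ωB97X-D/6-311+G(d,p)//B3LYP-D3(BJ)/def2-SVP in the gas phase, in electronic energy, above the reactant at its lowest located minimum.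

What of the two ends of the path? The step carries a reaction energy of 8.1 kcal/mol at B3LYP-D3(BJ)/def2-SVP in the gas phase, in electronic energy, between the reactant and the product, each at its lowest located minimum. Taking the single points in the order used for the barriers, the step carries a reaction energy of 8.3 kcal/mol at B3LYP/def2-SVP//B3LYP-D3(BJ)/def2-SVP in the gas phase, in electronic energy, between the reactant and the product, each at its lowest located minimum. The next entry is a reaction energy of 6.3 kcal/mol at PBE0-D3(BJ)/def2-TZVP//B3LYP-D3(BJ)/def2-SVP in the gas phase, in electronic energy, between the reactant and the product, each at its lowest located minimum. The third is a reaction energy of 7.6 kcal/mol at ωB97X-D/6-311+G(d,p)//B3LYP-D3(BJ)/def2-SVP in the gas phase, in electronic energy, between the reactant and the product, each at its lowest located minimum.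

How large is each shift against the level of the geometry? The dispersion term has a line of its own: at B3LYP-D3(BJ)/def2-SVP, in electronic energy, the D3(BJ) dispersion term moves the barrier, counted from the reactant at its lowest located minimum, by 0.2 kcal/mol: the two values count as about the same. Two shifts remain, taken in the order used above. Going from B3LYP-D3(BJ)/def2-SVP to PBE0-D3(BJ)/def2-TZVP//B3LYP-D3(BJ)/def2-SVP, in electronic energy in the gas phase, lowers the barrier, counted from the reactant at its lowest located minimum, by 1.2 kcal/mol. For the third single point, going from B3LYP-D3(BJ)/def2-SVP to ωB97X-D/6-311+G(d,p)//B3LYP-D3(BJ)/def2-SVP, in electronic energy in the gas phase, raises the barrier, counted from the reactant at its lowest located minimum, by 3.4 kcal/mol.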